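`Clc1ccc([N:4]=[N+:9]=[N-:8])cc1.CS(=O)(=O)[C:5]#[N:1]`

Let us begin with what the drawing gives us. The azide nitrogen N4 carries a phenyl ring with a chlorine at the opposite ring position, and the azide chain runs on through N9 to the terminal N8. In the other molecule, C5 carries the methylsulfonyl group and is triple-bonded to N1, which bears no further group. The step as drawn is `Clc1ccc([N:4]=[N+:9]=[N-:8])cc1.CS(=O)(=O)[C:5]#[N:1]>>CS(=O)(=O)[c:5]1[n:4](-c2ccc(Cl)cc2)[n:9][n:8][n:1]1`.

The step drawn here, read from left to right, is a 1,3-dipolar cycloaddition of an organic azide to a cyano group.

Two bonds form, N4-C5 and N8-N1. The product has a five-membered ring of C5, N4, N9, N8 and N1, with the chlorophenyl ring on N4 and the methylsulfonyl group on C5.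

We have one saddle point for this step, and it and the minima on both sides are optimised at B3LYP-D3(BJ)/def2-SVP. Every other level here is a single point on those geometries. How high is the barrier at the geometry's own level? What does each of the other levels give? And what becomes of the reaction energy?

Unless something else is named, an energy here is an electronic energy at B3LYP-D3(BJ)/def2-SVP in the gas phase and a barrier is counted from the separated molecules. We start from a barrier that comes to 9.2 kcal/mol in electronic energy above the separated molecules at B3LYP-D3(BJ)/def2-SVP in the gas phase.

We take the other levels in turn, beginning with the pair that share a functional. Here the calculation has a barrier that comes to 14.7 kcal/mol in electronic energy above the separated molecules at M06-2X/6-31G(d)//B3LYP-D3(BJ)/def2-SVP in the gas phase, and then a barrier that comes to 15.5 kcal/mol in electronic energy above the separated molecules at M06-2X/6-311+G(d,p)//B3LYP-D3(BJ)/def2-SVP in the gas phase. Our third single point brings a barrier that comes to 15.6 kcal/mol in electronic energy above the separated molecules at ωB97X-D/6-311+G(d,p)//B3LYP-D3(BJ)/def2-SVP in the gas phase. Our fourth brings a barrier that comes to 14.6 kcal/mol in electronic energy above the separated molecules at PBE0-D3(BJ)/def2-TZVP//B3LYP-D3(BJ)/def2-SVP in the gas phase.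

Now the other end of the path, with the product set against the separated molecules. We begin with a -38.7 kcal/mol reaction energy in electronic energy between the separate, relaxed molecules of the two sides at B3LYP-D3(BJ)/def2-SVP in the gas phase. For the shared pair we write down a -42.2 kcal/mol reaction energy in electronic energy between the separate, relaxed molecules of the two sides at M06-2X/6-31G(d)//B3LYP-D3(BJ)/def2-SVP in the gas phase and a -38.0 kcal/mol reaction energy in electronic energy between the separate, relaxed molecules of the two sides at M06-2X/6-311+G(d,p)//B3LYP-D3(BJ)/def2-SVP in the gas phase. Then come a -39.1 kcal/mol reaction energy in electronic energy between the separate, relaxed molecules of the two sides at ωB97X-D/6-311+G(d,p)//B3LYP-D3(BJ)/def2-SVP in the gas phase and a -40.8 kcal/mol reaction energy in electronic energy between the separate, relaxed molecules of the two sides at PBE0-D3(BJ)/def2-TZVP//B3LYP-D3(BJ)/def2-SVP in the gas phase.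

How far does each single point stand from the geometry's own level? Taking the pair again, set against B3LYP-D3(BJ)/def2-SVP, M06-2X/6-31G(d)//B3LYP-D3(BJ)/def2-SVP raises the barrier, counted from the separated molecules, by 5.5 kcal/mol; both barriers are in electronic energy in the gas phase. With its partner, set against B3LYP-D3(BJ)/def2-SVP, M06-2X/6-311+G(d,p)//B3LYP-D3(BJ)/def2-SVP raises the barrier, counted from the separated molecules, by 6.3 kcal/mol; both barriers are in electronic energy in the gas phase. For our third single point, set against B3LYP-D3(BJ)/def2-SVP, ωB97X-D/6-311+G(d,p)//B3LYP-D3(BJ)/def2-SVP raises the barrier, counted from the separated molecules, by 6.4 kcal/mol; both barriers are in electronic energy in the gas phase. And for our fourth, set against B3LYP-D3(BJ)/def2-SVP, PBE0-D3(BJ)/def2-TZVP//B3LYP-D3(BJ)/def2-SVP raises the barrier, counted from the separated molecules, by 5.4 kcal/mol; both barriers are in electronic energy in the gas phase.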